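The phenyl member is drawn as `N#C[C:3]1(C#N)[CH2:8][N:6]1c1ccccc1>>N#C[C-:3](C#N)[N+:6](c1ccccc1)=[CH2:8]`, and the pentafluorophenyl member as `N#C[C:3]1(C#N)[CH2:8][N:6]1c1c(F)c(F)c(F)c(F)c1F>>N#C[C-:3](C#N)[N+:6](c1c(F)c(F)c(F)c(F)c1F)=[CH2:8]`. As drawn, from left to right, either reaction is a ring opening of an aziridine to an azomethine ylide.

The single change between the two structures lies in the group on N6: the phenyl member has a plain phenyl ring there, and the pentafluorophenyl member has a phenyl ring with fluorine on all five carbons that are free of the attachment. Two of these fluorines stand on the ring carbons next to the attached carbon, two on the positions beyond them, and one opposite it. Each reactant is an aziridine, a saturated three-membered ring of one nitrogen and two carbons. Within that ring, N6 is joined to C3 and to C8. C3 carries two cyano groups, and C8 is a methylene carbon with two hydrogens. In both members the C3-C8 bond breaks. The N6-C8 bond rises to a double bond, and N6 stays attached to C3. The varied group therefore sits directly on a reacting atom, N6, which is bonded to both ends of the bond that breaks; C3 and C8 each lie two bonds from the attached ring carbon. Each product is an azomethine ylide, in which the three-membered ring is gone. In it, N6 carries a formal positive charge and keeps its aryl group, C3 carries a formal negative charge and keeps its two cyano groups, and C8 is the methylene end of the new double bond.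

The two barriers have one kind of zero: the reactant at its lowest located minimum; a gap is called only where it is larger than 1.0 kcal/mol; each structure is the one optimised in the gas phase, and the solvent model is laid on it by a single point; the kind of energy and the level stay the same throughout: electronic energy, at B3LYP-D3(BJ)/def2-SVP. In the gas phase one finds a barrier of 24.3 kcal/mol for the phenyl member and of 29.2 kcal/mol for the pentafluorophenyl member: the two lie 4.9 kcal/mol apart, and the phenyl member has the lower barrier. The phenyl member comes to a barrier of 22.3 kcal/mol in a conductor-like polarizable continuum model of acetonitrile, the pentafluorophenyl member to one of 26.1 kcal/mol; the gap is 3.8 kcal/mol, and the lower barrier is the phenyl member's. The phenyl member's barrier moves by -2.0 kcal/mol from the gas phase to the conductor-like model of acetonitrile, the pentafluorophenyl member's by -3.1 kcal/mol; the gap between the two, counted as the pentafluorophenyl member's barrier less the phenyl member's, changes from +4.9 kcal/mol to +3.8 kcal/mol, by 1.1 kcal/mol. Taking the counted pairs of the class together, 90 pairs of 50 reactions, a barrier's move has a median size of 2.1 kcal/mol, a gap's move one of 0.2 kcal/mol, and eight of ten gaps move by no more than 0.4 kcal/mol; of the 16 pairs whose gap is called in the gas phase, the order is kept in the conductor-like model of acetonitrile by 14, turned round by none and too close to call for 2; this pair is one of those counted. If a further pair of this class is in question, the gap in the conductor-like model of acetonitrile is estimated as the gap in the gas phase, plus or minus 0.4 kcal/mol in eight cases of ten; the barriers themselves move at least twice as far: 2.1 kcal/mol in the median against 0.2 kcal/mol; how true the continuum model is lies outside these numbers. Here the gap moves by 1.1 kcal/mol and so lies beyond the 0.4 kcal/mol that eight of ten keep; and the order stands: the lower barrier is the phenyl member's in the gas phase and in the conductor-like model of acetonitrile.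

How often such an estimate holds was counted on some computed cases of the class; for further cases it may hold less often.

Outside that comparison, on the same geometries, the more reliable ωB97M-V/def2-TZVP gives gas-phase barriers of 32.3 kcal/mol for the phenyl member and 38.5 kcal/mol for the pentafluorophenyl member.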